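`C1COC(/[CH:3]=[CH:2]/[O:7][CH2:9][CH:5]=[CH2:1])O1`

The ring to look at is the one that the six reacting atoms make at the transition state, a chair of C3, C2, O7, C9, C5 and C1, and the reaction as drawn is `C1COC(/[CH:3]=[CH:2]/[O:7][CH2:9][CH:5]=[CH2:1])O1>>C1COC([C@@H:3]([CH2:1][CH:5]=[CH2:9])[CH:2]=[O:7])O1`.

Read the reactant along its chain. A dioxolane, a five-membered ring with two oxygens, carries C3 on the carbon between those oxygens. C3 is double-bonded to C2, C2 carries O7, O7 is bonded to the methylene carbon C9, C9 is bonded to C5, and C5 is double-bonded to the end carbon C1. So the molecule holds two carbon-carbon double bonds with an oxygen and a methylene group between them, and C3 and C1 are the two carbons at the far ends of that stretch.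

Now compare the two drawings. C3-C1 forms, and it is the one new bond. O7-C9 breaks, and it is the one bond lost. The other four bonds of the ring change in the same step. C2-O7 rises to a double bond, which leaves an aldehyde on C3. C9-C5 rises to a double bond, so C9 is now the end carbon of a fresh vinyl group. C3-C2 drops to a single bond, and C5-C1 drops to a single bond. C1 is now a methylene group joining C5 to C3. In the product C3 is a stereocentre, bearing a hydrogen, the dioxolane carbon, C2 and C1. None of the bonds of the dioxolane change.

For anyone planning to use this step, a carbon-oxygen bond is traded for a carbon-carbon bond, and the question is how high the barrier to that trade is.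

Each number in a solvent rests on single points at the gas-phase geometries, in electronic energy at B3LYP-D3(BJ)/def2-SVP, and is set against the gas phase; the barrier is counted from the minimum at the reactant end of the path; up to 0.5 kcal/mol counts as about the same.

The calculation finds a barrier of 26.3 kcal/mol in the gas phase.

The conductor-like model lowers the barrier by 1.0 kcal/mol in acetonitrile and lowers it by 0.6 kcal/mol in toluene.

SMD lowers the barrier by 0.9 kcal/mol in acetonitrile and lowers it by 0.5 kcal/mol in toluene: the second counts as about the same as in the gas phase.

Which of the two continuum models is used, the conductor-like one or SMD, moves the barrier by no more than 0.5 kcal/mol for either solvent.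

By charge is meant the IAO charge.

The labelled atoms are C3, C2, O7, C9, C5 and C1, the carbons and the oxygen of the chain as drawn, and at them C3-C1 forms, O7-C9 breaks, C2-O7 rises to a double bond, C9-C5 rises to a double bond, C3-C2 drops to a single bond and C5-C1 drops to a single bond.

Signs aside, the labelled atoms bear 0.14 e more charge at the transition state than at the reactant end of the path.

Take 100 steps computed alike whose labelled atoms bear over 0.10 e more charge, signs aside, at the transition state: acetonitrile in the conductor-like model lowers the barrier in 73 of them, leaves it about the same in 20 and raises it in 7; this step is among the 73 with the lower barrier; in SMD acetonitrile lowers this step's barrier.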